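Notes to self on `C[N:9]1C[CH:4]([C:5]#N)[NH:3][CH:8]1C>>C[N:9](C/[CH:4]=[NH+:3]\[CH-:8]C)[C:5]#N`. Start from the drawing. The reactant `C[N:9]1C[CH:4]([C:5]#N)[NH:3][CH:8]1C` is a ring of five atoms holding two nitrogens. N9 carries a methyl group and is bonded to C8 and to a ring methylene. C8 bears a methyl group and sits between N9 and N3. N3 has one hydrogen and links C8 to C4. C4 carries the cyano group through C5 and is joined to the same methylene that leads back to N9.

Now the product `C[N:9](C/[CH:4]=[NH+:3]\[CH-:8]C)[C:5]#N`. It is an open chain. C8-N9 breaks, which opens the ring. C4-C5 breaks and N9-C5 forms, so the cyano group leaves carbon and ends up on the methylated nitrogen. C4-N3 rises to a double bond. As drawn, N3 holds a formal positive charge and C8 a formal negative one, and C8 keeps its methyl group. The methylene between C4 and N9 stays bonded to both throughout.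

At the saddle point the reacting atoms form a ring of five atoms: N9, C5, C4, N3, C8.

Two bonds break and one forms in the same step, and the product is drawn with separated charges. How high is the barrier for that, and how does the number depend on the level chosen? What does each level say about the reaction energy?

Convention before any number: energies are given in electronic energy at B3LYP-D3(BJ)/def2-SVP in the gas phase, unless something else is named, and a barrier is counted from the minimum at the reactant end of the path. For the step on its own geometries I get a barrier in electronic energy above the minimum at the reactant end of the path at B3LYP-D3(BJ)/def2-SVP in the gas phase that comes to 91.0 kcal/mol. The product end comes with a reaction energy in electronic energy between the minima at the two ends of the path at B3LYP-D3(BJ)/def2-SVP in the gas phase that comes to 36.9 kcal/mol.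

The other levels are single points on those optimised structures. I take the one with the same basis set to begin with. It yields a barrier in electronic energy above the minimum at the reactant end of the path at B3LYP/def2-SVP//B3LYP-D3(BJ)/def2-SVP in the gas phase that comes to 92.1 kcal/mol. In terms of the shift, set against B3LYP-D3(BJ)/def2-SVP, B3LYP/def2-SVP//B3LYP-D3(BJ)/def2-SVP raises the barrier, counted from the minimum at the reactant end of the path, by 1.1 kcal/mol, both in electronic energy in the gas phase. Its product end has a reaction energy in electronic energy between the minima at the two ends of the path at B3LYP/def2-SVP//B3LYP-D3(BJ)/def2-SVP in the gas phase that comes to 35.9 kcal/mol.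

Next, the two levels with the other basis set. One of them returns a barrier in electronic energy above the minimum at the reactant end of the path at M06-2X/def2-TZVP//B3LYP-D3(BJ)/def2-SVP in the gas phase that comes to 97.9 kcal/mol. Set against B3LYP-D3(BJ)/def2-SVP, M06-2X/def2-TZVP//B3LYP-D3(BJ)/def2-SVP raises the barrier, counted from the minimum at the reactant end of the path, by 7.0 kcal/mol, both in electronic energy in the gas phase. Alongside it stands a reaction energy in electronic energy between the minima at the two ends of the path at M06-2X/def2-TZVP//B3LYP-D3(BJ)/def2-SVP in the gas phase that comes to 43.8 kcal/mol.

The remaining level has a barrier in electronic energy above the minimum at the reactant end of the path at ωB97M-V/def2-TZVP//B3LYP-D3(BJ)/def2-SVP in the gas phase that comes to 97.3 kcal/mol. Set against B3LYP-D3(BJ)/def2-SVP, ωB97M-V/def2-TZVP//B3LYP-D3(BJ)/def2-SVP raises the barrier, counted from the minimum at the reactant end of the path, by 6.4 kcal/mol, both in electronic energy in the gas phase. For the product end this same single point has a reaction energy in electronic energy between the minima at the two ends of the path at ωB97M-V/def2-TZVP//B3LYP-D3(BJ)/def2-SVP in the gas phase that comes to 47.8 kcal/mol.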